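A dimethoxymethyl group and a ketene unit flank the ketone carbon of the open-chain molecule, and its partner is cyclobutanone, whose carbonyl carbon carries two ring methylene groups: `COC(OC)[C:6](=[O:10])[CH:9]=[C:5]=[O:8].C1C[C:7](=[O:1])C1>>COC(OC)[C:6]1=[CH:9][C:5](=[O:8])[O:1][C:7]2(CCC2)[O:10]1`. The step drawn here, read from left to right, is a [4+2] cycloaddition of an alpha-oxoketene with a carbonyl compound to a 1,3-dioxin-4-one. In `COC(OC)[C:6](=[O:10])[CH:9]=[C:5]=[O:8]` the acetal carbon, which bears two methoxy groups and one hydrogen, is bonded to C6, and C6 carries the ketone oxygen O10. On its other side C6 is bonded to C9, a carbon with one hydrogen. C9 is doubly bonded to the ketene carbon C5, which is in turn doubly bonded to O8. The atoms O10, C6, C9 and C5 thus make a chain of alternating double and single bonds, with the acetal carbon as the one substituent on C6 and hydrogen as the one on C9. In `[O:1]=[C:7]1CCC1` the reacting unit is the carbonyl group of C7 and O1, and C7 stands in a four-membered ring with three unsubstituted carbons. Two bonds form: O10-C7 joins the ketone oxygen to the carbonyl carbon of cyclobutanone, and C5-O1 joins the ketene carbon to the carbonyl oxygen. C7-O1 drops to a single bond, as do O10-C6 and C9-C5, while C6-C9 rises to a double bond. C5-O8 is drawn double on both sides of the arrow. New in `COC(OC)[C:6]1=[CH:9][C:5](=[O:8])[O:1][C:7]2(CCC2)[O:10]1` is a six-membered ring of O10, C6, C9, C5, O1 and C7, which shares C7 with the four-membered ring, and C7 is now a spiro centre bearing two ring oxygens. C6 bears the dimethoxymethyl group and O10, and C5 is now an ester carbonyl carbon. Counted from the complex of the two partners: electronic energies, gas phase, geometries from B3LYP-D3(BJ)/def2-SVP throughout. At B3LYP-D3(BJ)/def2-SVP the saddle point lies 0.8 kcal/mol below the separated molecules and above the complex to which they first bind, 9.4 kcal/mol below them: the barriers here count from that complex. The depth of the complex is no sharp number here: in a double-zeta basis close partners borrow each other's basis functions, and that lowers both the complex and the transition state by a few kcal/mol against the separated molecules. From B3LYP-D3(BJ)/def2-SVP to ωB97M-V/def2-TZVP this step's barrier goes from 8.6 kcal/mol to 11.0 kcal/mol: by +2.4 kcal/mol. The 248 steps of its class computed alike show +3.2 kcal/mol in the median for that change, eight of ten between +2.1 kcal/mol and +3.8 kcal/mol: this step lies inside that span. What to allow for on a next step of this class computed alike: 1.1 kcal/mol around the barrier at B3LYP-D3(BJ)/def2-SVP with the class's median added, as in eight of ten or more of these steps. For this step too the sum came within the allowance: 11.8 kcal/mol, 0.8 kcal/mol from its barrier at ωB97M-V/def2-TZVP; without the median added the miss is 2.4 kcal/mol; this step is one of the 248 steps counted.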